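Read the drawn reaction for what sits on the reacting atoms: `C(OC)(=O)c1nnn(C[CH:5]=[CH2:6])c1.[N+:4](#[C:1]c1ccc(cc1)F)[O-:8]>>c1([C:1]2=[N:4][O:8][C@@H:5]([CH2:6]2)Cn2cc(nn2)C(=O)OC)ccc(F)cc1`. In the substrate, C6 is the terminal methylene end of the alkene. C5 carries a methylene group joined to a nitrogen of the triazole ring, and that ring bears the ester group on one of its carbons. In the fluorophenyl nitrile oxide, C1 carries the para-fluorophenyl ring and is triply bonded to N4, and N4 carries O8.

Which bonds have to form? Two bonds form, C6-C1 and C5-O8. In the product, C6-C5 is a single bond and C1-N4 a double bond.

In kind, the step is a cycloaddition of a nitrile oxide to a terminal alkene.

What would one expect from these structures? The forecaster saw the drawings, the changing bonds, the method and what was asked, but no number. The forecaster expected the C6-C1 distance at the saddle point to be noticeably shorter than the C5-O8 distance. The forecaster reasoned that the extra substitution at C5 and weak bonding at O8 would favour that gap. It reasoned that the triazole and its ester group would act on the alkene only through the methylene linker. The forecaster judged that bending the linear dipole would be the main distortion cost. The forecaster argued that contacts between the aryl ring, the triazole and the ester group would be partly lost at the transition state, which should raise the barrier somewhat.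

How high is the climb?

Behind geometries and energies stands OrbMol v2, a neural network potential. The potential approximates ωB97M-V with def2-TZVPD. Geometries and energies both carry a correction from a small network taught on similar steps at the potential's target DFT level.

How long are the two forming bonds at the transition state? The computed structure shows lengths of 2.15 Å for C6-C1 and 2.28 Å for C5-O8 at the saddle. The guess of 2.21 Å for C6-C1 proved 0.06 Å too long. The guess of 2.42 Å for C5-O8 lay 0.14 Å too long. The product has C6-C1 at 1.51 Å at the path's end and a C5-O8 distance of 1.44 Å at the product end of the path.

How far have the bond orders moved at the transition state? Wiberg bond orders and charges stem from GFN2-xTB. The new bonds carry a bond order of 0.27 for C6-C1 in the transition structure and a bond order of 0.19 for C5-O8. The bonds inside the partners show a bond order of 1.69 for C6-C5, a bond order of 2.06 for C1-N4 and a bond order of 1.37 for N4-O8.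

Which partner gives up charge? The substrate has given up electron density at the transition state, and the fluorophenyl nitrile oxide has taken up electron density at the saddle point.

Gas-phase electronic energy is meant, counted from the complex of both partners. The computation returns an activation barrier of 16.1 kcal/mol. The blind forecast of 15.0 kcal/mol for the barrier lay 1.1 kcal/mol too low. Just one starting arrangement and conformer of the partners was followed.

Where does the step finish? The step comes out with an energy of reaction of -45.6 kcal/mol, between the two end minima.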